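For this gold step, the bonds come first, and here is the drawing: `[Au+:2]<-1(<-[C:3](#[C:1]1C)c1c(N(C)C)nc2n(C)c3c4c(cccc4)ccc3c2c1[NH2:4])<-[P:5](C(C)(C)C)(C)C(C)(C)C>>[Au:2](<-[P:5](C(C)(C)C)(C)C(C)(C)C)[C:3]1c2c(N(C)C)nc3c(c4ccc5ccccc5c4n3C)c2[NH2+:4][C:1]=1C`

As the drawing has it, C1-N4 forms while Au2-C1 breaks. What happens here is the attack of an ortho heteroatom on an aryl alkyne bound to gold. An arrow marks a ligand atom that lends electrons to the metal, and arrows from neighbouring carbons stand together for one side-on hold. The ligands of Au2 at the start include di-tert-butylmethylphosphine. The other ligand on the metal is the alkyne C3-C1, with a methyl group on C1 and a fused heteroaromatic group on C3. That group carries a dimethylamino group and a ring nitrogen, and the amine N4 sits on the ring carbon next to the one bearing C3. In the drawn end, N4 and C1 close a five-membered ring, N4 holds two hydrogens and the charge, and gold stays on C3 with its phosphine. A neural network potential named OrbMol v2 yielded the geometries and energies. The system bears a single positive charge, and no counterion was included.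

The forecaster had the drawing, the kind of step, the method and a note on the starting form, but no number. The forecaster reasoned that the strongly donating phosphine made the bound alkyne a poorer electrophile, and that its bulk pushed gold to slip toward C3, stretching Au2-C1 as C1 took the attack. It judged N4 a fairly good nucleophile, helped by the dimethylamino group and, it mistakenly thought, by the ring nitrogen (the pyridine nitrogen para to N4 in fact withdraws electron density from it), though it expected N4's lone pair to twist out of conjugation with the ring. It reasoned that the methyl on C1 stabilised developing positive charge there, at the price of slight hindrance. It also reasoned that the five-membered closure forced the linear alkyne to bend strongly, and it expected a moderate barrier with a fairly late saddle point. It judged that the new carbon-nitrogen and carbon-gold sigma bonds were only partly repaid, given a localised ammonium charge, lost nitrogen conjugation and retained ring strain, and it expected a slightly uphill step.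

Now for what the calculation found. OrbMol v2 imitates ωB97M-V/def2-TZVPD; a small network taught at that level on similar steps corrected the electronic energies. The electronic energies hold no zero-point energy. Gas-phase electronic energy is meant, counted from the first minimum, if nothing else is said. The step passes through a saddle point 20.3 kcal/mol above the start in electronic energy. One starting conformer lies behind the barrier. The forecast of 20.0 kcal/mol for the barrier in electronic energy turned out 0.3 kcal/mol too low. The same climb also carries 22.7 kcal/mol as the free energy of activation at 298 K and one atmosphere (low modes treated after Grimme). The correction enters the electronic energy only, and the thermal terms are the potential's own. The end lies 2.3 kcal/mol above the start in electronic energy. On the end minus the start in electronic energy the forecaster said 4.0 kcal/mol, which is 1.7 kcal/mol too high. The final form sits behind a barrier that comes to 18.0 kcal/mol in electronic energy for the way back. In free energy at 298 K, the end minus the start is 8.2 kcal/mol.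

Turn now to the forming bond. C1-N4 goes from 2.23 Å at the top of the barrier to 1.52 Å in the final form. The guess for C1-N4 at the saddle, 2.00 Å, ended up 0.23 Å too short. The breaking bond comes next. Au2-C1 is 2.72 Å at the top of the barrier, against 2.27 Å in the starting form and 3.04 Å in the final form. The guess of 2.78 Å for Au2-C1 at the saddle came out 0.06 Å too long. The metal and the alkyne carbons move along with these two bonds. At the top of the barrier Au2-C3 stands at 2.11 Å; it is 2.32 Å in the starting form and 2.07 Å in the final form. C3-C1 runs from 1.23 Å through 1.26 Å at the top of the barrier to 1.34 Å. The angle Au2-C3-C1 is 72° in the starting form, 105° at the top of the barrier and 125° in the final form.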